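`C/[C:8](C(N)=O)=[CH:7]\[NH2:3]`

Three atoms make up the ring in which the bonds change at the saddle point: C7, C8 and the hydrogen H7 that passes between them. The step is `C/[C:8](C(N)=O)=[CH:7]\[NH2:3]>>C[CH:8](C(N)=O)[C-:7]=[NH2+:3]`. In the reactant `C/[C:8](C(N)=O)=[CH:7]\[NH2:3]`, H7 sits on C7, the carbon that also carries the amino nitrogen N3, and C7 is drawn with a double bond to C8. C8 in turn bears a methyl group and the carboxamide group. In the product `C[CH:8](C(N)=O)[C-:7]=[NH2+:3]`, the former H7 stands on C8, and C7 is left with two neighbours only, N3 and C8, and is drawn with a negative formal charge next to a positive one on N3. Read off the drawings, C7-H7 breaks and C8-H7 forms. C8-C7 drops to a single bond, and N3-C7 rises to a double bond. The hydrogen thus moves from one carbon to the adjacent one, and nothing else in the skeleton is rearranged.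

The saddle point and the minima on both sides of it were optimised at B3LYP-D3(BJ)/def2-SVP in the gas phase, and the other levels considered are single points on those structures. Two questions are open for this case. How high is the barrier for the shift of H7? And by how much does that number move when the level is exchanged while the structures are kept?

A convention comes ahead of the energies: energies are given in electronic energy at B3LYP-D3(BJ)/def2-SVP in the gas phase, unless something else is named, and a barrier is counted from the minimum at the reactant end of the path.

The shifts are taken up ahead of the absolute values. For the level that differs from the geometry's own in the dispersion term alone, the calculation finds that going from B3LYP-D3(BJ)/def2-SVP to B3LYP/def2-SVP//B3LYP-D3(BJ)/def2-SVP, in electronic energy in the gas phase, moves the barrier, counted from the minimum at the reactant end of the path, by 0.2 kcal/mol, which counts as about the same. For the remaining level, the calculation finds that going from B3LYP-D3(BJ)/def2-SVP to ωB97M-V/def2-TZVP//B3LYP-D3(BJ)/def2-SVP, in electronic energy in the gas phase, lowers the barrier, counted from the minimum at the reactant end of the path, by 1.6 kcal/mol.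

What is shown is limited to these three levels and this one saddle point. As to the barriers themselves, the calculation finds that, keeping the structures of the saddle point and of the minima on both sides as B3LYP-D3(BJ)/def2-SVP gave them, the barrier in electronic energy above the minimum at the reactant end of the path in the gas phase is 60.4 kcal/mol at B3LYP-D3(BJ)/def2-SVP, 60.2 kcal/mol at B3LYP/def2-SVP and 58.8 kcal/mol at ωB97M-V/def2-TZVP.

The reaction energies can be set out in the same sequence of levels. The geometry's own level gives a reaction energy of 35.1 kcal/mol in electronic energy between the minima at the two ends of the path at B3LYP-D3(BJ)/def2-SVP in the gas phase. Next, the calculation gives a reaction energy of 35.3 kcal/mol in electronic energy between the minima at the two ends of the path at B3LYP/def2-SVP//B3LYP-D3(BJ)/def2-SVP in the gas phase. The remaining single points give a reaction energy of 32.3 kcal/mol in electronic energy between the minima at the two ends of the path at ωB97M-V/def2-TZVP//B3LYP-D3(BJ)/def2-SVP in the gas phase.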